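Two bonds have to be made in `C/[CH:1]=[CH:3]/[CH:5]=[CH:6]/c1ccccc1.FC(F)[CH:4]=[O:2]>>C[C@H:1]1[CH:3]=[CH:5][C@@H:6](c2ccccc2)[O:2][C@@H:4]1C(F)F`: C1-C4 and C6-O2. I read the rest off the drawing. C1-C3 drops to a single bond. C5-C6 drops to a single bond. C4-O2 drops to a single bond. C3-C5 rises to a double bond. The product holds a six-membered ring through C1, C3, C5, C6, O2 and C4. The methyl group sits on C1, the phenyl group on C6 and the difluoromethyl group on C4. As drawn, from left to right, this step is a hetero-Diels-Alder reaction of a diene with a heterodienophile.

The saddle point here is exo, and its reacting atoms form a ring of six atoms. The saddle point and the minima on both sides were optimised at B3LYP-D3(BJ)/def2-SVP. Every other level I use is a single point on those geometries. Three questions are open for me. How high is the barrier at the level of the geometries? What does each other level give for it? What does each level give for the reaction energy?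

Unless the sentence names something else, read every energy as electronic energy at B3LYP-D3(BJ)/def2-SVP in the gas phase and every barrier as measured from the separated molecules. I begin where the geometries came from. The calculation assigns the step a barrier that comes to 12.7 kcal/mol in electronic energy above the separated molecules at B3LYP-D3(BJ)/def2-SVP in the gas phase. For the two ends of the step, I write down a -27.8 kcal/mol reaction energy in electronic energy between the separate, relaxed molecules of the two sides at B3LYP-D3(BJ)/def2-SVP in the gas phase.

Now I hold the geometries and swap the functional, keeping the basis set. This single point yields a barrier that comes to 11.3 kcal/mol in electronic energy above the separated molecules at PBE0-D3(BJ)/def2-SVP//B3LYP-D3(BJ)/def2-SVP in the gas phase. Set against B3LYP-D3(BJ)/def2-SVP, PBE0-D3(BJ)/def2-SVP//B3LYP-D3(BJ)/def2-SVP lowers the barrier, counted from the separated molecules, by 1.4 kcal/mol; both barriers are in electronic energy in the gas phase. For the two ends of the step, I now note a -36.2 kcal/mol reaction energy in electronic energy between the separate, relaxed molecules of the two sides at PBE0-D3(BJ)/def2-SVP//B3LYP-D3(BJ)/def2-SVP in the gas phase.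

One change remains on my list: functional and basis set in one move. On those geometries, the calculation arrives at a barrier that comes to 21.8 kcal/mol in electronic energy above the separated molecules at ωB97X-D/def2-TZVP//B3LYP-D3(BJ)/def2-SVP in the gas phase. Set against B3LYP-D3(BJ)/def2-SVP, ωB97X-D/def2-TZVP//B3LYP-D3(BJ)/def2-SVP raises the barrier, counted from the separated molecules, by 9.1 kcal/mol; both barriers are in electronic energy in the gas phase. The two ends of the step now stand apart by a -27.0 kcal/mol reaction energy in electronic energy between the separate, relaxed molecules of the two sides at ωB97X-D/def2-TZVP//B3LYP-D3(BJ)/def2-SVP in the gas phase.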